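A forecaster working blind sees the structures, the bonds that change, the level and the medium, and no number from the calculation. The reaction as drawn is `C=[CH:2][CH2:4][C:3](=[O:7])[N:6](C)C>>[O:7]=[C:3]=[CH2:4].C=[CH:2][N:6](C)C`. In the reactant, the methylene carbon C4 links the carbonyl carbon C3 to the vinyl carbon C2, and N6 carries two methyl groups besides C3. Two bonds break in this step, C4-C2 and N6-C3, and one forms, N6-C2. C4-C3 rises to a double bond, so C3 and C4 leave with the oxygen as the ketene `C=C=O`. The nitrogen ends up on C2, which keeps its double bond to the terminal carbon, and this gives the enamine `C=CN(C)C`.

The forecaster pictured a fragmentation through a four-membered ring of C3, N6, C2 and C4. It reasoned that a four-center process of this kind would have no good orbital pathway. The forecaster argued that both breaking bonds would be strong, with N6-C3 carrying partial double-bond character and C4-C2 being an ordinary single bond to a vinyl carbon. The forecaster thought that help from the dimethylamino group and from the alkene at C2 would fall short of that cost. It concluded that this intrinsic cost would set the barrier. The forecaster judged that the products would be energetically poor and that the step would be strongly uphill. From there it expected a late saddle point, with both breaking bonds far advanced and the new bond substantially made. At that point C4-C2 should be strongly stretched, and N6-C2 should be shorter than C4-C2 but still clearly longer than a normal single bond.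

What follows is electronic energy at ωB97M-V/def2-TZVP on geometries from B3LYP-D3(BJ)/def2-SVP in the gas phase wherever nothing else is named, with each barrier counted from the minimum at the reactant end of the path. The fragmentation carries a reaction energy in electronic energy between the minima at the two ends of the path at ωB97M-V/def2-TZVP//B3LYP-D3(BJ)/def2-SVP in the gas phase that comes to 32.1 kcal/mol. The climb itself comes out as an 87.3 kcal/mol barrier in electronic energy above the minimum at the reactant end of the path at ωB97M-V/def2-TZVP//B3LYP-D3(BJ)/def2-SVP in the gas phase. The blind forecast of 68.0 kcal/mol for the barrier in electronic energy above the minimum at the reactant end of the path at ωB97M-V/def2-TZVP//B3LYP-D3(BJ)/def2-SVP in the gas phase was 19.3 kcal/mol too low.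

The next question is the geometry of the ring. The bond being made ends with N6-C2 measuring 1.38 Å at the product end of the path, and the optimised saddle point has N6-C2 measuring 1.69 Å at the transition state. The forecast of 2.05 Å for N6-C2 was 0.36 Å too long. The carbon-carbon bond that breaks starts from C4-C2 measuring 1.51 Å at the reactant end of the path and arrives at C4-C2 measuring 2.00 Å at the transition state. The forecast of 2.15 Å for C4-C2 was 0.15 Å too long, which counts as a hit. The amide bond runs from N6-C3 measuring 1.38 Å at the reactant end of the path to N6-C3 measuring 1.57 Å at the transition state.

Bonding and charge come next. Bond orders are Wiberg bond orders in the IAO basis and charges are IAO charges, at B3LYP-D3(BJ)/def2-SVP. The saddle point carries a bond order of 0.67 for N6-C2 at the transition state and a bond order of 0.50 for C4-C2. Of the two bonds on their way out, the bond order of C4-C2 at the transition state, 0.50, is smaller than that of N6-C3, 0.76. The ketene unit is taking shape in a bond order of 1.21 for C4-C3 at the transition state and a bond order of 1.81 for C3-O7. On the atoms of the ring, the vinyl carbon starts with -0.12 e on C2 at the reactant end of the path and arrives with 0.00 e on C2 at the transition state. The methylene carbon starts with -0.30 e on C4 at the reactant end of the path and arrives with -0.43 e on C4 at the transition state. The nitrogen starts with -0.17 e on N6 at the reactant end of the path and arrives with -0.07 e on N6 at the transition state.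

How far have the three bonds come? N6-C2 has covered 58% of the way to its product bond order, and C4-C2 has covered 52% of the way to its product bond order. N6-C3 has covered 38% of the way to its product bond order. The three forming and breaking bonds have made 49% of their change in bond order on average, with a synchronicity of 0.89 at the transition state. The path runs in one stage, and along the path N6-C2 and C4-C2 change together. As for the look of the saddle point, the blind forecast that the transition state would be late does not hold: this is a central transition state.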